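The bonds to be made and broken can be read straight off the atom labels in `C[Si](C)(C)[N:3]=[N+:9]=[N-:6].C[C:2](C)=[CH2:8]>>C[Si](C)(C)[N:3]1[N:9]=[N:6][C:2](C)(C)[CH2:8]1`. The step drawn here, read from left to right, is a 1,3-dipolar cycloaddition of an azide to an alkene. On the left stands trimethylsilyl azide, a neutral open chain of three nitrogens joined by two double bonds, N3 to N9 and N9 to N6. N3 carries the trimethylsilyl group, N9 in the middle has the formal plus charge, and N6 at the end has the formal minus charge. Its partner is isobutene, whose double bond joins C8, a methylene end with two hydrogens, to C2, which carries two methyl groups. On the right stands one molecule, with a ring of five atoms made of three nitrogens and two carbons. Two bonds are new there. N3-C8 forms between the silyl-bearing nitrogen and the methylene end, and N6-C2 forms between the end nitrogen and the carbon with the two methyl groups. N3-N9 drops to a single bond. C8-C2 drops to a single bond as well. Both pairs of atoms stay joined in the ring, and the product carries no formal charges. By reaction energy is meant the difference between the separate, relaxed molecules of the two sides; the energies are electronic, in the gas phase; both levels are run on one set of geometries, from B3LYP-D3(BJ)/def2-SVP. This step's reaction energy is -20.7 kcal/mol at M06-2X/def2-TZVP and -24.2 kcal/mol at ωB97M-V/def2-TZVP, a shift of -3.5 kcal/mol. Within the class, over 636 counted steps, the shift has a median of -3.4 kcal/mol, eight of ten from -4.0 kcal/mol to -2.8 kcal/mol; this step, one of those counted, lies inside that span. With a further step of this class in hand, its reaction energy at M06-2X/def2-TZVP less 3.4 kcal/mol stands for the one at ωB97M-V/def2-TZVP, usually to within 0.6 kcal/mol, that span's farthest reach from its median; it is the shift's spread that the margin measures: how near either level comes to the true value is another matter. Applied to this step, the rule turns -20.7 kcal/mol into -24.1 kcal/mol (less 3.4 kcal/mol); the value computed at ωB97M-V/def2-TZVP is -24.2 kcal/mol, 0.1 kcal/mol away, inside the margin.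

How often such an estimate holds was counted on some computed cases of the class; for further cases it may hold less often.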